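`[CH:1]#[N+:8][CH2-:9].C/[CH:5]=[CH:2]/C>>C[C@@H:5]1[CH:1]=[N:8][CH2:9][C@H:2]1C`

`[CH:1]#[N+:8][CH2-:9].C/[CH:2]=[CH:5]/[N+](=O)[O-]>>C[C@@H:2]1[CH2:9][N:8]=[CH:1][C@H:5]1[N+](=O)[O-]`

The two reactions drawn here belong to one class: read from left to right, each is a 1,3-dipolar cycloaddition of a nitrile ylide to an alkene.

A single group separates the two structures: C5 of the alkene bears a methyl group in the methyl member and a nitro group in the nitro member. The nitrile ylide is the same three-atom chain in both. Its C1 is a terminal carbon with one hydrogen, triple-bonded to the positively charged N8, and N8 is singly bonded to C9, a methylene end with the negative charge. The alkene's other carbon, C2, bears a methyl group in each member. Two bonds form, C1-C5 and C9-C2, and none is drawn as breaking; C5-C2 drops to a single bond and C1-N8 to a double bond. The changed group sits directly on C5, an atom that gains a bond. Each product is a neutral five-membered ring of C1, N8, C9, C2 and C5 with one carbon-nitrogen double bond, and it keeps its substituents on C2 and C5.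

The barriers are told in electronic energy, in the gas phase; at 1.0 kcal/mol or less a gap counts as too close to call; the energies at both levels rest on the geometries optimised at B3LYP-D3(BJ)/def2-SVP; the zero of both barriers is the separated molecules.

At M06-2X/def2-TZVP the barrier is 10.8 kcal/mol for the methyl member and 2.5 kcal/mol for the nitro member: the two lie 8.3 kcal/mol apart, and the nitro member has the lower barrier.

The methyl member's barrier stands at 10.5 kcal/mol and the nitro member's at 3.0 kcal/mol at ωB97M-V/def2-TZVP: the nitro member has the lower one, by 7.5 kcal/mol.

Between M06-2X/def2-TZVP and ωB97M-V/def2-TZVP the two barriers move by -0.3 kcal/mol (the methyl member) and +0.5 kcal/mol (the nitro member); the gap, the nitro member's barrier less the methyl member's, goes from -8.3 kcal/mol to -7.5 kcal/mol: a move of 0.8 kcal/mol.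

Among 72 counted pairs that 93 reactions of the class form, the sizes of the moves have these medians: 0.3 kcal/mol for a barrier, 0.2 kcal/mol for a gap; for eight of ten gaps the move is 0.4 kcal/mol or less; the order that is called at M06-2X/def2-TZVP, in 62 pairs, stands at ωB97M-V/def2-TZVP in 59, is turned round in none and is too close to call in 3; this pair is one of those counted.

As for a further pair of this class, the gap at M06-2X/def2-TZVP stands for the gap at ωB97M-V/def2-TZVP, give or take 0.4 kcal/mol in eight cases of ten; a single barrier moves further, though by less than twice as much: 0.3 kcal/mol in the median against 0.2 kcal/mol; the 0.4 kcal/mol comes from the spread of the gaps' moves and holds nothing of the error of either level.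

Worked on this pair: a move of 0.8 kcal/mol, beyond the 0.4 kcal/mol that eight of ten keep; the pair's order holds: the nitro member has the lower barrier at M06-2X/def2-TZVP and at ωB97M-V/def2-TZVP.

How often such an estimate holds was counted on some computed cases of the class; for further cases it may hold less often.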